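We begin with what the forecaster saw: the two structures, the bonds that change, the level and the medium. It saw no number of the calculation. On the board the step reads `c12c3c(ccc(C)c3C(CCC(C)(C)O1)=O)cc(C(C)C)[c:1]2[O-:9].c1cc([CH2:5][Br:2])ccc1F>>CC(C)c1cc2c3c(C(=O)CCC(C)(C)Oc3[c:1]1[O:9][CH2:5]c1ccc(cc1)F)c(C)cc2.[Br-:2]`. In kind, the step is a substitution of halide by an aryloxide. In the drawing O9 carries the formal negative charge of the substrate, and C5 is the methylene carbon of the fluorobenzyl bromide. O9-C5 forms and C5-Br2 breaks.

The forecaster pictured O9 attacking C5 from the back as bromide departed from the opposite side. It reasoned that the negative charge would be spread over the ring system. The forecaster concluded that O9 would be a weaker donor than a simple alkoxide. The groups on both sides of O9 should hinder the approach somewhat. Overlap with the aromatic ring should help the benzylic carbon at the saddle point. The partners would also be expected to give up some favourable contacts. The forecaster judged that hindrance and spread charge would raise the barrier, while benzylic overlap would keep it in check. With bromide as a good leaving group and an exothermic step, it expected O9-C5 to remain long and C5-Br2 to be stretched beyond its normal length.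

Now we turn to the calculation. A neural network potential named OrbMol v2 gave both energies and geometries. The scale is gas-phase electronic energy, from the complex of both partners, if nothing else is said.

How high is the climb? The computation gives a 15.2 kcal/mol barrier. The blind forecast of 12.0 kcal/mol for the barrier was 3.2 kcal/mol too low. The path began from a single initial conformer.

Next we look at the bonds around C5. The charges and the Wiberg bond orders were computed with GFN2-xTB. The optimised structure carries an O9-C5 bond order of 0.27 at the saddle and a C5-Br2 bond order of 0.47, and beside them stands a C1-O9 bond order of 1.32. Between the partners, the substrate has given up charge at the saddle point, and the fluorobenzyl bromide has taken up charge at the transition state.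

On to the lengths, with the bromide side on the board: we write down C5-Br2 measuring 1.98 Å in the path's first minimum. Next to that comes C5-Br2 measuring 2.49 Å at the saddle point. The forecast of 2.35 Å for C5-Br2 turned out 0.14 Å too short.

For the oxygen side we write down O9-C5 measuring 1.46 Å in the path's last minimum. Its partner on the board is O9-C5 measuring 2.10 Å in the transition structure, and the forecast of 2.05 Å for O9-C5 turned out 0.05 Å too short. The potential approximates ωB97M-V in def2-TZVPD.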